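In the nitrile imine `CC(=O)[C:3]#[N+:5][N-:9]C`, an acetyl group sits on C3 and a methyl group on N9, the two ends of the chain C3, N5, N9. C3 is joined to N5 by a triple bond and N5 to N9 by a single bond; N5 carries the formal positive charge and N9 the formal negative charge. In the alkyne `Fc1ccc([C:7]#[CH:4])cc1`, the triple bond joins C7, which carries a para-fluorophenyl group, to the terminal carbon C4, which carries one hydrogen. The reaction as drawn is `CC(=O)[C:3]#[N+:5][N-:9]C.Fc1ccc([C:7]#[CH:4])cc1>>CC(=O)[c:3]1[n:5][n:9](C)[cH:4][c:7]1-c1ccc(F)cc1`. As drawn, from left to right, this step is a 1,3-dipolar cycloaddition of a nitrile imine to an alkyne. Two bonds form, each between one end of the chain and one carbon of the alkyne. C3-C7 joins the carbon bearing the acetyl group to the carbon bearing the para-fluorophenyl group, and N9-C4 joins the nitrogen bearing the methyl group to the carbon bearing the hydrogen. C3-N5 drops to a double bond, and C7-C4 drops to a double bond. The product holds a new five-membered ring, a pyrazole, and no formal charge; N9 is now bonded to N5, C4 and its methyl group, and the acetyl group on C3 and the para-fluorophenyl group on C7 stand on adjacent ring atoms. Barriers from the separated molecules, in electronic energy, in the gas phase, on geometries optimised at B3LYP-D3(BJ)/def2-SVP. The barrier of this step: 14.0 kcal/mol at B3LYP/def2-SVP; 5.8 kcal/mol at B3LYP-D3(BJ)/def2-SVP; the move, -8.2 kcal/mol. For that change the class's median is -6.0 kcal/mol over 112 steps computed alike; eight of ten lie between -7.6 kcal/mol and -4.8 kcal/mol; this step lies under the lower end of that span. For a next step computed alike expect the barrier at B3LYP-D3(BJ)/def2-SVP within 1.6 kcal/mol of its barrier at B3LYP/def2-SVP plus the class's median: of the steps counted, eight of ten or more bear that out. With nothing added this step's barriers at B3LYP/def2-SVP and at B3LYP-D3(BJ)/def2-SVP lie 8.2 kcal/mol apart; with the median added the sum reads 8.0 kcal/mol and misses by 2.2 kcal/mol: outside the allowance. None of the 112 steps counted is this step.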